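The step as drawn: `CCOC(=O)c1cn[nH]c1/N=[N+](/[O-])c1c[n:3]ccc1O.Fc1ccc([CH2:7][Br:4])cc1>>CCOC(=O)c1cn[nH]c1/N=[N+](/[O-])c1c[n+:3]([CH2:7]c2ccc(F)cc2)ccc1O.[Br-:4]`

In the substrate, N3 is a ring nitrogen with no hydrogen on it, and both of its ring neighbours are CH carbons. The hydroxyl group stands para to N3 and the azoxy group meta to it; the far end of the azoxy group carries a pyrazole ring with an ethyl ester. In the fluorobenzyl bromide, C7 is a methylene carbon bearing Br4 and the fluorinated benzene ring. The bond N3-C7 forms and C7-Br4 breaks, which leaves a formal positive charge on N3 and a bromide ion.

In kind, the step is a substitution of halide by the ring nitrogen of a pyridine-type heteroarene.

How high is the barrier of this step, and how many numbers can answer that?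

What follows keeps to the setting: gas-phase electronic energy, with barriers measured from the separated molecules, unless said otherwise. Both geometries and energies were obtained with a neural network potential named OrbMol v2. On this footing, the step has a barrier of 23.1 kcal/mol above the separated molecules, in electronic energy. The path began from a single initial conformer.

What becomes of that number when the kind of energy changes? The treatment of low modes after Grimme gives each vibration an entropy between that of a harmonic oscillator and that of a free rotor, the softer vibrations lying closer to the rotor, while zero-point energy and enthalpy stay harmonic. On the scale of free energy (Grimme's treatment of low modes, 1 atm and 298 K), the barrier counted from the isolated molecules is 15.1 kcal/mol higher than in electronic energy. The step then carries a barrier of 38.2 kcal/mol above the separated molecules, in free energy.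

From where is the barrier counted? With two partners, one zero is the pair of separated molecules, and the other is the minimum that the two form with each other. Counting from the two partners' complex instead of the separated molecules adds 8.2 kcal/mol to the electronic barrier. The figure on that second zero is a barrier of 31.3 kcal/mol above the complex of both partners, in electronic energy. Its counterpart for the other kind of energy is a barrier of 32.3 kcal/mol above the complex of both partners, in free energy. The potential imitates ωB97M-V/def2-TZVPD.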